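In the nitrile oxide `[O-:4][N+:8]#[C:5]c1cccc(Cl)c1` the reacting carbon C5 carries a chlorophenyl ring, with the chlorine meta to the point of attachment, and is joined through N8 to the terminal oxygen O4. In the alkene `[CH2:3]=[CH:7]SC` the methylthio group sits on C7, while C3 is an unsubstituted methylene end. In the product `CS[C@@H:7]1[CH2:3][O:4][N:8]=[C:5]1c1cccc(Cl)c1` the new bonds C5-C7 and O4-C3 form, so a five-membered ring closes in which the carbon bearing sulfur is the neighbour of the carbon bearing the aryl group. The bond C7-C3 drops to a single bond, and C5-N8 drops from a triple to a double bond.

The forecaster reasoned that the intrinsic barrier for this type of addition to a terminal alkene is low. It reasoned that this orientation works against the electronic matching of the two partners, because the dipole carbon would rather bond to the unsubstituted end of the alkene. It expected the adjacent placement of the two substituents to add a further cost at the saddle point, and it thought that the chlorine would help slightly by making the dipole somewhat keener for electrons. For the reaction energy the forecaster argued that two pi bonds would be traded for two sigma bonds, so that the step should release a good deal of energy.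

A word on convention comes before any value: the level is ωB97M-V/def2-TZVP//B3LYP-D3(BJ)/def2-SVP in the gas phase and the energies are given in electronic energy, unless something else is named; a barrier is counted from the separated molecules. For this saddle point, with its ring of five reacting atoms, the calculation finds a barrier in electronic energy above the separated molecules at ωB97M-V/def2-TZVP//B3LYP-D3(BJ)/def2-SVP in the gas phase that comes to 16.6 kcal/mol. On that height, the blind forecast of 12.5 kcal/mol for the barrier in electronic energy above the separated molecules at ωB97M-V/def2-TZVP//B3LYP-D3(BJ)/def2-SVP in the gas phase was 4.1 kcal/mol too low. The product side is reached with a reaction energy of -48.7 kcal/mol in electronic energy between the separate, relaxed molecules of the two sides at ωB97M-V/def2-TZVP//B3LYP-D3(BJ)/def2-SVP in the gas phase. The blind forecast of -45.0 kcal/mol for the reaction energy in electronic energy between the separate, relaxed molecules of the two sides at ωB97M-V/def2-TZVP//B3LYP-D3(BJ)/def2-SVP in the gas phase was 3.7 kcal/mol too high.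

The same saddle point can be quoted in other kinds of energy. With the vibrational ground state included, going from electronic energy to electronic energy with zero-point energy at B3LYP-D3(BJ)/def2-SVP in the gas phase moves the barrier, counted from the separated molecules, by 0.6 kcal/mol, which counts as about the same. One step on, going from electronic energy to enthalpy at B3LYP-D3(BJ)/def2-SVP in the gas phase moves the barrier, counted from the separated molecules, by 0.3 kcal/mol, which counts as about the same. Then, going from electronic energy to free energy (harmonic, 1 atm) at B3LYP-D3(BJ)/def2-SVP in the gas phase raises the barrier, counted from the separated molecules, by 12.5 kcal/mol. In the treatment of low modes after Grimme, the entropy of each vibration is placed between that of a harmonic oscillator and that of a free rotor, closer to the rotor the softer the vibration, while zero-point energy and enthalpy remain harmonic. With it the optimised structures yield a barrier in free energy (low modes after Grimme, 1 atm) above the separated molecules at ωB97M-V/def2-TZVP//B3LYP-D3(BJ)/def2-SVP in the gas phase that comes to 30.4 kcal/mol. At the other standard state one obtains a barrier in free energy (low modes after Grimme, 1 M) above the separated molecules at ωB97M-V/def2-TZVP//B3LYP-D3(BJ)/def2-SVP in the gas phase that comes to 28.5 kcal/mol.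

The geometries can also be kept and the level exchanged: the barrier in electronic energy above the separated molecules in the gas phase, always with the saddle point and the minima on both sides as optimised at B3LYP-D3(BJ)/def2-SVP, comes to 11.3 kcal/mol at B3LYP-D3(BJ)/def2-SVP, 20.2 kcal/mol at M06-2X/def2-TZVP, 11.8 kcal/mol at PBE0-D3(BJ)/def2-SVP, 15.7 kcal/mol at ωB97X-D/def2-SVP and 16.6 kcal/mol at ωB97M-V/def2-TZVP. Continuum media come last. For acetonitrile, going from the gas phase to the SMD (solvation model based on density) continuum model of acetonitrile at B3LYP-D3(BJ)/def2-SVP, in electronic energy, raises the barrier, counted from the separated molecules, by 2.1 kcal/mol. For toluene, going from the gas phase to the SMD (solvation model based on density) continuum model of toluene at B3LYP-D3(BJ)/def2-SVP, in electronic energy, raises the barrier, counted from the separated molecules, by 1.7 kcal/mol.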